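Which bonds have to be made and broken when this molecule gives up two hydrogens: `C[C:2]1=[CH:3][CH2:9][CH:4]=[C:6](C(F)F)[CH2:8]1>>C[c:2]1[cH:3][cH:9][cH:4][c:6](C(F)F)[cH:8]1.[H][H]`?

As drawn, from left to right, this step is a loss of dihydrogen from a cyclohexa-1,4-diene to an arene.

Let us take the bonds one at a time. H9-H8 is the one bond that forms, and it makes the dihydrogen molecule. H9-C9 and C8-H8 are the two bonds that break. Now look at where those two carbons sit. The reactant is a six-membered ring, running C2, C3, C9, C4, C6, C8 and back to C2, with double bonds at C3-C2 and C6-C4. C9 and C8 are its two methylene carbons, opposite each other across the ring. Each carries two hydrogens, and H9 on C9 and H8 on C8 are the ones that leave. C9 stands between C3 and C4, which carry one hydrogen each. C8 stands between C2, which bears the methyl group, and C6, which bears the difluoromethyl group. C9-C3, C9-C4, C2-C8 and C8-C6, single in the reactant, gain double-bond character in the arene ring, and C3-C2 and C6-C4, double in the reactant, become ring bonds of the arene.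

One level serves throughout, B3LYP-D3(BJ)/def2-SVP, and the energies are electronic; nothing was optimised in a solvent model: the gas-phase geometries are kept, and the energy in such a model is computed on them as they are; barriers are heights above the reactant at its lowest located minimum. This step's barrier stands at 48.2 kcal/mol in the gas phase and at 48.0 kcal/mol in a conductor-like polarizable continuum model of toluene, a shift of -0.2 kcal/mol with the change of medium. Looking at all 117 counted steps of this class, the median of the shifts is -0.2 kcal/mol, and -0.3 kcal/mol to -0.1 kcal/mol is the span of eight in ten; this step is one of the counted; it lies within that span. As for a further step of this class, the estimate of the barrier in the conductor-like model of toluene is the value in the gas phase less 0.2 kcal/mol; that estimate has a margin of 0.1 kcal/mol, the farthest that the span runs from its median; the margin takes up the spread of the shift: how near a continuum model comes to a real solvent is another matter. For the step at hand, 48.2 kcal/mol less 0.2 kcal/mol gives 48.0 kcal/mol, the very value computed in the conductor-like model of toluene, to the tenth; had nothing been taken off, 0.2 kcal/mol would lie between the two.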